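`CSc1ccc(-c2ccccn2)c2c1[C:8](=[O:3])CC(C)(C)C2.[FeH2:5]<-1<-2(<-[NH:4](CC[P:9]2(C)C)CC[P:7]1(C)C)<-[C-]#[O+]>>CSc1ccc(-c2ccccn2)c2c1[C@H:8]([O-:3])CC(C)(C)C2.[FeH+:5]<-1<-2(<-[C-]#[O+])<-[P:9](CC[NH:4]1CC[P:7]2(C)C)(C)C`

Put your finger on the methylthio group at one end of the drawing and follow it onto a benzene ring. That ring carries a pyridine ring and shares an edge with a six-membered ring, which holds a carbon bearing a pair of methyl groups and the ketone carbon C8, bonded to O3. Now cross to the other partner, and you reach Fe5. What sits on the metal? In the starting complex Fe5 carries carbon monoxide and an amine pincer with two dimethylphosphino arms. H5a and H5b sit on Fe5 as well. An arrow in the drawing is a bond whose two electrons come from the ligand. At the start the two molecules form a single complex.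

Both energies and geometries were computed with the neural network potential OrbMol v2. All three points were computed with paired spins, as a singlet. What happens here is the shift of a hydride from a pincer complex of iron to a carbonyl group, as far as the ion pair. By the drawing, C8-H5b forms, and Fe5-H5b breaks.

The forecaster saw the structures, the type of step, the method and a remark on the start, but no number. The forecaster read the iron dihydride as a strong donor, with H5a sitting opposite H5b and loosening Fe5-H5b, which left H5b quite hydridic. It judged that carbon monoxide withdrew some density yet left the metal electron rich, while the small phosphino arms added donation and hardly crowded the approach. It took H4 to reach O3 in a hydrogen bond, polarising the carbonyl, organising the encounter and later holding the growing alkoxide. Charge separation in the gas phase looked costly, but it reasoned that the oxygen, held by H4 beside a cationic iron, collapsed into a compact contact pair, leaving the step only somewhat uphill. It judged the aryl ketone a less willing acceptor, as reduction lost its conjugation and the sulfur-bearing ring position enriched and hindered it, though the twist from the thioether partly offset this. An endothermic step pointed the forecaster to a somewhat late saddle, with Fe5-H5b well stretched and C8-H5b still far from finished.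

Now turn to what the calculation found. OrbMol v2 imitates ωB97M-V/def2-TZVPD; a small network taught at this level on similar steps corrected the electronic energies. The electronic energies hold no zero-point energy, and a hydrogen moves in this step. Barriers count from the starting minimum, in gas-phase electronic energy. What does the step cost? It faces a barrier that comes to 8.5 kcal/mol. One arrangement and conformer of the partners was followed, and a lower one may exist. The forecast of 13.0 kcal/mol for the barrier lay 4.5 kcal/mol too high. Counted from the start, the final form is 5.8 kcal/mol higher, and for end minus start the guess came to 5.0 kcal/mol, 0.8 kcal/mol too low. One barrier of the step, forward or back, lies near the error of the method.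

How far has H5b travelled? C8-H5b is 1.58 Å at the saddle, and for C8-H5b in the transition state the forecast was 1.55 Å, 0.03 Å too short. Fe5-H5b comes to 1.63 Å at the saddle point, and the guess of 1.70 Å for Fe5-H5b at the saddle point lay 0.07 Å too long. O3···H4 is 1.93 Å in the transition state, and N4-H4 reads 1.03 Å at the saddle. O3-C8 is 1.26 Å at the saddle point, and at the saddle point Fe5-H5a is 1.55 Å. Fe5-N4 stands at 2.07 Å in the transition state. Fe5-P9 measures 2.20 Å in the transition structure, and Fe5-P7 comes to 2.18 Å at the saddle point. H4 stays on N4, and at the end it holds O3 in an ion pair, and its own move was not followed. It is not drawn, but at the end H5b is still held by Fe5 as well. No bond lengths are given for the start and the end, as too few were checked. The other steps of the cycle were not calculated.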